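How high is the barrier when each of these molecules turns about the bond that joins its benzene ring to its benzimidazole? An answer begins at the drawing. Compound P is `CC(C)c1cccc(C(C)C)c1NC(=O)[NH:2][c:7]1nc2cccc[c:8]2[n:5]1-[c:4]1[cH:1]ccc[c:9]1[N:3](C)C`, and compound Q is `CC(C)c1cccc(C(C)C)c1NC(=O)[NH:14][c:11]1nc2cccc[c:10]2[n:12]1-[c:18]1[c:13]([C:16](F)(F)F)ccc[cH:15]1`. The source of both geometries and energies is OrbMol v2, a neural network potential. Each drawing holds a benzimidazole whose ring nitrogen bears a benzene ring. The carbon between the ring nitrogens carries a urea arm, and the far end of that arm is a phenyl ring with an isopropyl group on each side of its nitrogen. In each the step is the passage of two linked aromatic rings through a common plane. To read such a step, list what flanks the axis at both of its ends, atom by atom. Around N5-C4 of compound P, C8 belongs to a fused ring, C7 bears a nitrogen substituent, C1 bears a hydrogen and C9 bears a nitrogen substituent. Around N12-C18 of compound Q, C11 bears a nitrogen substituent, C10 belongs to a fused ring, C13 bears a trifluoromethyl group and C15 bears a hydrogen. Alike in both drawings are the whole benzimidazole end of the axis, with its urea arm, and a ring hydrogen on the benzene end. Unlike is the remaining flanking position, a dimethylamino group at C9 in compound P and a trifluoromethyl group at C13 in compound Q. There N3 carries a pair of methyl groups, and C16 carries three fluorine atoms. These molecules differ only in those groups next to the axis. Now follow compound P along its path, from the first minimum over the transition state to the second minimum. In the flat form of compound P C7 lines up with C1, and C8 with C9. The group joined through C9-N3 of compound P turns as well. At the saddle point the angle between the two ring planes of compound P comes to 8°; it is about 55° in the first minimum and about 70° in the second minimum. The urea nitrogen N2 sits on C7 and the hydrogen H1 sits on C1, and these are the atoms that pass each other. At the saddle point, where C7 of compound P meets C1, N2···H1 is down to 2.05 Å. Numbers mean gas-phase electronic energy, measured from the starting form. For this path the calculation arrives at a 26.2 kcal/mol barrier for compound P. A single starting conformer stands behind each barrier. The end of compound P lies 3.6 kcal/mol above the start. The potential was fitted to ωB97M-V with def2-TZVPD. The second drawing goes through the same reading, with the urea nitrogen N14 on C11 and the hydrogen H15 on C15. In the flat form of compound Q C11 lines up with C15, and C10 with C13. The twist of one ring against the other of compound Q moves from about 85° through 10° in the transition structure to about 65°. The group joined through C13-C16 of compound Q turns as well. At the transition state, where C11 of compound Q meets C15, N14···H15 is down to 2.05 Å. The path, counted in the same way, carries a 32.1 kcal/mol barrier for compound Q. A single transition state was located per molecule, and more may exist. The step of compound Q ends 1.1 kcal/mol above its start. Setting the answers for both drawings next to each other closes the exam answer. Compound P passes over a barrier 5.9 kcal/mol lower than that of compound Q.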